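The forecaster pictured a diazo carbon end and a terminal alkyne on first sight of this step: `[CH2:9]=[N+:2]=[N-:3].c1coc(C[C:5]#[CH:6])n1>>c1coc(C[C:5]2=[CH:6][N:3]=[N:2][CH2:9]2)n1`. As drawn, from left to right, this step is a 1,3-dipolar cycloaddition of a diazo compound to an alkyne. Partner A is `[CH2:9]=[N+:2]=[N-:3]`, which bears N2, N3 and C9, and partner B is `[CH:6]#[C:5]Cc1ncco1`, which bears C5 and C6.

Let us mark up the board. C9 is the methylene end of partner A, N3 is its terminal nitrogen, and N2 stands between them. In partner B, C6 is the terminal alkyne carbon, and C5 carries the methylene link to the oxazole ring. We see two bonds form, C9-C5 and N3-C6, and the drawn product closes a ring through C9, C5, C6, N3 and N2.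

Now we follow the forecaster through the structures, slowly. The forecaster reasoned that the methylene spacer kept the oxazole ring out of conjugation with the alkyne. It expected only a mild inductive lowering of the alkyne orbitals. The forecaster argued that the highest occupied orbital of the dipole and the lowest empty orbital of the alkyne would lead the interaction. It reasoned that this interaction would steer C9 toward C6. The forecaster judged the placing of C9 on C5 to be the less favoured orientation. It thought that alkynes were poorer dipolarophiles than alkenes toward this dipole. From these two points the forecaster guessed a figure for the barrier above the complex of the two partners.

The forecaster expected C9-C5 to be somewhat longer than N3-C6 at the transition state because C9 was the more nucleophilic end and C5 the more encumbered carbon. It guessed a figure for each of these two lengths as well. The forecaster judged that the transition state would sit in a central position along the path, given those distances and a moderate exothermicity.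

Now we let the calculation speak, starting with the overall form of the path. The path has a single stage. The optimised structure of the saddle point has C9-C5 measuring 2.22 Å at the transition state. The forecast of 2.35 Å for C9-C5 turned out 0.13 Å too long, which counts as a hit. On the nitrogen side of the board we look at N3-C6 measuring 2.36 Å. The forecast of 2.25 Å for N3-C6 turned out 0.11 Å too short, which counts as a hit. But the guess that C9-C5 would be longer than N3-C6 does not hold: C9-C5 is the shorter at the transition state. For scale, the new ring in the product has C9-C5 measuring 1.49 Å at the product end of the path and N3-C6 measuring 1.42 Å.

We turn from geometry to energy, and the ground rules go on the board: unless something else is named, an energy here is an enthalpy at ωB97M-V/def2-TZVP on geometries from B3LYP-D3(BJ)/def2-SVP in the gas phase and a barrier is counted from the complex of the two partners. Next we ask what it costs to deform the two molecules on their way to the saddle point. The electronic distortion energy of partner A at B3LYP-D3(BJ)/def2-SVP in the gas phase, 16.3 kcal/mol, is larger than that of partner B, 11.1 kcal/mol. The 16.3 kcal/mol of electronic energy to distort partner A, the 11.1 kcal/mol of electronic energy to distort partner B and the electronic interaction energy of -15.5 kcal/mol between them add up to the barrier of 11.9 kcal/mol in electronic energy above the separated molecules at B3LYP-D3(BJ)/def2-SVP in the gas phase. Then the height of the pass itself: the calculation arrives at a 19.5 kcal/mol barrier in enthalpy above the complex of the two partners at ωB97M-V/def2-TZVP//B3LYP-D3(BJ)/def2-SVP in the gas phase. The blind forecast of 22.0 kcal/mol for the barrier in enthalpy above the complex of the two partners at ωB97M-V/def2-TZVP//B3LYP-D3(BJ)/def2-SVP in the gas phase turned out 2.5 kcal/mol too high. Across the whole path, from end to end, we write down a reaction energy of -51.5 kcal/mol in enthalpy between the minima at the two ends of the path at ωB97M-V/def2-TZVP//B3LYP-D3(BJ)/def2-SVP in the gas phase.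

Now we look at the bonds themselves, with one convention written beside them: by bond order is meant the Wiberg bond order in the IAO basis, by charge the IAO charge, at B3LYP-D3(BJ)/def2-SVP. Between the molecules, partner A has given up 0.11 e of charge at the transition state, and partner B has taken up 0.11 e of charge at the transition state. On the two forming bonds we find C9-C5 with a bond order of 0.32 at the transition state and N3-C6 with a bond order of 0.25. Inside the two partners we find C9-N2 with a bond order of 1.33, C5-C6 with a bond order of 2.57 and N2-N3 with a bond order of 2.30. C9-C5 has made 31% of its change in bond order, and N3-C6 has made 23% of its change in bond order. On average the two forming bonds stand at 27% of their change in bond order. The blind forecast that the transition state would be central does not hold: the saddle point is early.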